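Take the step as drawn: `C[Se:5]C.CC(C)[C:8](=[O:4])[O:3][OH:2]>>C[Se:5](C)=[O:2].CC(C)[C:8]([OH:4])=[O:3]`. What sits around the reacting atoms? On one side, selenium, Se5, carries two methyl groups. On the other, C8 carries an isopropyl group, a doubly bonded O4 and a single bond to O3. O3 is joined to O2, and O2 ends in the hydrogen H2. The step drawn here, read from left to right, is an oxidation of a selenide to the selenoxide by a peracid.

What must change? Se5-O2 forms and H2-O4 forms, while O2-H2 breaks and O2-O3 breaks. That makes two bonds formed and two broken. In the drawing, O3-C8 rises to a double bond and C8-O4 drops to a single bond.

How high is the barrier to all this? And which number do you call the barrier, when one saddle point can carry several? Let us go through them in turn.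

Throughout, the level is ωB97M-V/def2-TZVP//B3LYP-D3(BJ)/def2-SVP in the gas phase, the energies are given in electronic energy and a barrier is counted from the separated molecules, unless something else is named. Start from the bare electronic energy, where the calculation finds a barrier that comes to 13.3 kcal/mol above the separated molecules, in electronic energy at ωB97M-V/def2-TZVP//B3LYP-D3(BJ)/def2-SVP in the gas phase. What happens with zero-point energy? You then have a barrier that comes to 12.9 kcal/mol above the separated molecules, in electronic energy with zero-point energy at ωB97M-V/def2-TZVP//B3LYP-D3(BJ)/def2-SVP in the gas phase.

What is the enthalpy of activation? It is the heat taken up at constant pressure in reaching the transition state. For this step you read a barrier that comes to 13.1 kcal/mol above the separated molecules, in enthalpy at ωB97M-V/def2-TZVP//B3LYP-D3(BJ)/def2-SVP in the gas phase.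

Pass to free energy and you meet a barrier that comes to 23.0 kcal/mol above the separated molecules, in free energy (harmonic, 1 atm) at ωB97M-V/def2-TZVP//B3LYP-D3(BJ)/def2-SVP in the gas phase. Treat the low modes after Grimme, and you arrive at a barrier that comes to 24.6 kcal/mol above the separated molecules, in free energy (low modes after Grimme, 1 atm) at ωB97M-V/def2-TZVP//B3LYP-D3(BJ)/def2-SVP in the gas phase. Change the standard state, and the harmonic treatment gives a barrier that comes to 21.1 kcal/mol above the separated molecules, in free energy (harmonic, 1 M) at ωB97M-V/def2-TZVP//B3LYP-D3(BJ)/def2-SVP in the gas phase. The Grimme treatment, with that same standard state, gives a barrier that comes to 22.7 kcal/mol above the separated molecules, in free energy (low modes after Grimme, 1 M) at ωB97M-V/def2-TZVP//B3LYP-D3(BJ)/def2-SVP in the gas phase.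

From where have we been counting? Every value so far starts from the separated molecules. But the two partners also form a complex, the minimum at the reactant end of the path. Start at that minimum, and you reach a barrier that comes to 18.5 kcal/mol above the complex of the two partners, in electronic energy at ωB97M-V/def2-TZVP//B3LYP-D3(BJ)/def2-SVP in the gas phase. Its free-energy counterpart is a barrier that comes to 19.0 kcal/mol above the complex of the two partners, in free energy (harmonic, 1 atm) at ωB97M-V/def2-TZVP//B3LYP-D3(BJ)/def2-SVP in the gas phase.

How far apart do the two zeros lie? Counted from the complex of the two partners the barrier in electronic energy at B3LYP-D3(BJ)/def2-SVP in the gas phase is 8.1 kcal/mol higher than counted from the separated molecules. The depth of the complex is no sharp number here: in a double-zeta basis close partners borrow each other's basis functions, and that lowers both the complex and the transition state by a few kcal/mol against the separated molecules.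

Where does the step lead? The path ends with a -41.9 kcal/mol reaction energy between the minima at the two ends of the path, in electronic energy at ωB97M-V/def2-TZVP//B3LYP-D3(BJ)/def2-SVP in the gas phase. It also shows a -39.4 kcal/mol reaction energy between the minima at the two ends of the path, in electronic energy at B3LYP-D3(BJ)/def2-SVP in the gas phase.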